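Swap the group on one carbon of a diene: what else changes along with the barrier when that diene adds to a bromoquinone?

Start with what you can read from the drawing. Here is the methoxy member in full: `CO[C:8]([CH:2]=[CH2:7])=[CH2:9].O=C1C=C(Br)C(=O)[CH:1]=[CH:4]1>>CO[C:8]1=[CH:2][CH2:7][C@H:4]2C(=O)C=C(Br)C(=O)[C@H:1]2[CH2:9]1`. The diene `[CH2:7]=[CH:2][C:8](=[CH2:9])OC` has its four chain carbons in the order C9, C8, C2, C7, and the quinone `O=C1[CH:4]=[CH:1]C(=O)C(Br)=C1` offers its ring double bond between C1 and C4. Which bonds must form? Two of them: C7-C4 closes at one end of the diene, and C9-C1 closes at the other. Nothing breaks. The atoms C7, C4, C1, C9, C8 and C2 make up the reacting ring, a ring of six atoms in every member.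

What happens to the bonds in between? C2-C8 rises to a double bond. C7-C2 and C8-C9 each drop to a single bond, and C4-C1 drops to a single bond too. And the bromine? It sits on the other ring double bond of the quinone, and the product `COC1=CC[C@H]2C(=O)C=C(Br)C(=O)[C@H]2C1` still carries that double bond with its bromine.

Look closely at the quinone, and you see that its two reacting carbons are different. C1 is bonded to the carbonyl carbon that leads on to the bromine-bearing carbon. C4 is bonded to the carbonyl carbon that leads on to the ring carbon bearing hydrogen. The diene has two different ends as well. C9 is a methylene end bonded to C8, and C7 is a methylene end bonded to C2.

Now, what differs from member to member? Only the group on C8. Beside the methoxy member you have the fluoro member with `[CH2:7]=[CH:2][C:8](=[CH2:9])F`, the trifluoromethyl member with `[CH2:7]=[CH:2][C:8](=[CH2:9])C(F)(F)F` and the chloro member with `[CH2:7]=[CH:2][C:8](=[CH2:9])Cl`. C8 is one of the six reacting atoms, yet it forms no new bond of its own. The group therefore stands one bond away from C9, the end that bonds to C1, and two bonds away from C2's neighbour C7, the end that bonds to C4.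

How do you sort the four as drawn? Take the atom bound to C8: oxygen in the methoxy member, carbon in the trifluoromethyl member, and a halogen in the fluoro and chloro members. The quinone, the ring size and the list of changing bonds are shared by all four.

That leaves two open questions. How high is the barrier with each group? And which other quantity changes from member to member alongside it?

For energies you need the convention: what follows is electronic energy at ωB97M-V/def2-TZVP on geometries from B3LYP-D3(BJ)/def2-SVP in the gas phase wherever nothing else is named, with each barrier counted from the separated molecules. Set the methoxy member beside the fluoro member: the barrier in electronic energy above the separated molecules at ωB97M-V/def2-TZVP//B3LYP-D3(BJ)/def2-SVP in the gas phase for the fluoro member, 14.5 kcal/mol, is higher than that for the methoxy member, 12.3 kcal/mol. Now the other pair: the barrier in electronic energy above the separated molecules at ωB97M-V/def2-TZVP//B3LYP-D3(BJ)/def2-SVP in the gas phase for the trifluoromethyl member, 12.2 kcal/mol, is lower than that for the chloro member, 13.3 kcal/mol. Across all four, the spread comes to a range of 2.3 kcal/mol between the lowest and the highest value of the barrier in electronic energy above the separated molecules at ωB97M-V/def2-TZVP//B3LYP-D3(BJ)/def2-SVP in the gas phase in the series. Beside that stands a range of 3.3 kcal/mol between the lowest and the highest value of the barrier in electronic energy above the separated molecules at B3LYP-D3(BJ)/def2-SVP in the gas phase in the series.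

Does the reaction energy change along with these barriers? In rising order of the reaction energy in electronic energy between the separate, relaxed molecules of the two sides at ωB97M-V/def2-TZVP//B3LYP-D3(BJ)/def2-SVP in the gas phase: the trifluoromethyl member, -47.9 kcal/mol; the chloro member, -45.8 kcal/mol, and the methoxy member, -45.6 kcal/mol, and the fluoro member, -44.9 kcal/mol, about the same.

Turn now from the product to the saddle point, and ask about one length at a time. Where does C9-C1 stand, the new bond that starts at the neighbour of C8? In rising order of the length of C9-C1 at the transition state: the methoxy member, 2.17 Å; the chloro member, 2.24 Å, and the fluoro member, 2.24 Å, and the trifluoromethyl member, 2.27 Å, about the same.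

And how does its partner compare? Take the methoxy member: C9-C1 at the transition state of the methoxy member, 2.17 Å, is shorter than C7-C4, 2.24 Å. Meanwhile, C7-C4 at the transition state of the chloro member, 2.25 Å, and C9-C1, 2.24 Å, are about the same. For the remaining two, C7-C4 at the transition state of the fluoro member, 2.23 Å, and C9-C1, 2.24 Å, are about the same, and C7-C4 at the transition state of the trifluoromethyl member, 2.24 Å, and C9-C1, 2.27 Å, are about the same.

A length is one measure of a forming bond, and the bond order is another. You need its definition here: the bond orders are of Wiberg's kind, in the IAO basis, at B3LYP-D3(BJ)/def2-SVP. Has one new bond come further than the other? C9-C1 and C7-C4 are about equally far along at the transition state of the methoxy member. At the transition state of the fluoro member, C9-C1 and C7-C4 are about equally far along, and at the transition state of the trifluoromethyl member, C7-C4 and C9-C1 are about equally far along.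

How evenly do the bonds change overall? The calculation sets a synchronicity of 0.94 at the transition state of the methoxy member beside a synchronicity of 0.97 at the transition state of the chloro member. The remaining two carry a synchronicity of 0.99 at the transition state of the fluoro member and a synchronicity of 0.99 at the transition state of the trifluoromethyl member.

How far has the pair of new bonds come by the saddle point? On average the two forming bonds stand at 36% of their change in bond order at the transition state of the methoxy member, and on average the two forming bonds stand at 34% of their change in bond order at the transition state of the chloro member. Likewise in the calculation, on average the two forming bonds stand at 34% of their change in bond order at the transition state of the fluoro member, and on average the two forming bonds stand at 34% of their change in bond order at the transition state of the trifluoromethyl member.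

Where does that place the saddle point along the path? The transition state is early in all four members.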